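Reactant end of the path, before any bond has started to change: `[CH:1]#[N+:2][S-:6].CC[C:7](C1CC1)=[O:4]>>CC[C@:7]1(C2CC2)[S:6][N:2]=[CH:1][O:4]1`. The step drawn here, read from left to right, is a 1,3-dipolar cycloaddition of a nitrile sulfide to a carbonyl group.

Left of the arrow stand two separate molecules. The smaller one is `[CH:1]#[N+:2][S-:6]`, a chain of three heavy atoms: C1, N2 and S6. C1 carries one hydrogen and no other group, and a triple bond joins it to N2. A single bond joins N2 to S6, and S6 carries nothing further. As drawn, N2 has a formal plus charge and S6 a formal minus charge, so the molecule is neutral overall.

The second molecule is `CC[C:7](C1CC1)=[O:4]`, a ketone. C7 is the carbonyl carbon and O4 the carbonyl oxygen, joined by a double bond. C7 bears two carbon groups: an ethyl group, attached through its methylene, and a cyclopropyl group, attached through one of its ring carbons. O4 bears nothing further. The cyclopropyl group is a three-membered ring, and it stays closed on the right of the arrow, with the ethyl group also unchanged.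

The right side is a single molecule, `CC[C@:7]1(C2CC2)[S:6][N:2]=[CH:1][O:4]1`. It contains a five-membered ring. Going round that ring: C7, S6, N2, C1, O4, and back to C7.

Now the bond changes, read from the two sides. C1-O4 forms, joining the hydrogen-bearing end of the chain to the carbonyl oxygen. S6-C7 forms, joining the sulfur end of the chain to the carbonyl carbon. So each end of the chain is tied to one end of the carbonyl group, and two new bonds close the ring. C1-N2 drops to a double bond. O4-C7 drops to a single bond. No atom leaves: every atom of both molecules is present in the product, and the drawn product has no formal charges.

At the reacting atoms of the product, C1 keeps its hydrogen and stands between N2 and O4. C7 has four different neighbours: O4, S6, the ethyl group and the cyclopropyl group. It is a stereocentre, drawn here with one configuration.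

At B3LYP-D3(BJ)/def2-SVP in the gas phase: electronic energies, counted from the complex of the two partners; a bond's progress is the share made of its change in Wiberg bond order between the path's two ends. The barrier comes to 13.2 kcal/mol, the reaction energy to -23.2 kcal/mol. The saddle point in numbers: C1-O4 1.89 Å (bond order 0.36) and S6-C7 2.73 Å (bond order 0.28). There the two forming bonds have come 32% of their way on the mean; in its class, 66 steps computed alike, the median is 32% and eight of ten lie between 29% and 34%: this step lies inside that span. These steps split at their median reaction energy, -23.5 kcal/mol: the more downhill half has its saddle points at a median of 31%, the other half at 32%: within a point of each other: in this class the two halves do not part; this step is of the less downhill half. Three classes computed alike, in the order of their median reaction energies, each with that median and with the median of how far the bonds have come at its saddle points: an allylboration of an aldehyde, 88 steps: -35.9 kcal/mol, 38%; this step's class, 66 steps: -23.5 kcal/mol, 32%; a sulfoxide syn elimination, 70 steps: +1.4 kcal/mol, 50%. Eight of ten or more of the steps of this step's class keep within 3 points of its median; allow for as much on a next step of the class. B3LYP-D3(BJ)/def2-SVP puts this step's reaction energy too high: on the same geometries ωB97M-V/def2-TZVP gives -30.7 kcal/mol. At ωB97M-V/def2-TZVP the median reaction energy for this step's class would be about -36 kcal/mol in place of -23.5 kcal/mol. At ωB97M-V/def2-TZVP the median reaction energy for the sulfoxide syn elimination would be about +10 kcal/mol in place of +1.4 kcal/mol.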